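`COc1ccc([C:9]2=[CH:1][CH2:5][O:2][S@@:8](=O)[CH2:7]2)cc1`

What sits on the reacting atoms? C9 carries an aryl ring with a methoxy group para to the point of attachment, and it is doubly bonded to C1. C1 bears one hydrogen and leads to the methylene carbon C5. C5 holds O2, O2 is bonded to S8, and S8 carries a further oxygen as a double bond. The methylene carbon C7 links S8 back to C9, so a six-membered ring closes. The step to follow is `COc1ccc([C:9]2=[CH:1][CH2:5][O:2][S@@:8](=O)[CH2:7]2)cc1>>COc1ccc([C:9]([CH:1]=[CH2:5])=[CH2:7])cc1.O=[S:8]=[O:2]`. The step drawn here, read from left to right, is a retro-hetero-Diels-Alder loss of sulfur dioxide from a sultine to a diene. Two bonds must break, C7-S8 and C5-O2. In the drawing, C9-C1 drops to a single bond, while C7-C9 and C1-C5 each rise to a double bond and O2-S8 rises to a double bond.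

What could one forecast from the drawing alone? The forecaster reasoned that the long and weak carbon-sulfur and sulfur-oxygen framework should make the loss of sulfur dioxide easy. It reasoned that the methoxy-bearing ring should ease the opening by donating electron density into the developing diene. From these two points the forecaster judged the height of the barrier. The forecaster also reasoned that trading two sigma bonds for a conjugated diene and a very stable sulfur dioxide should make the fragmentation downhill in electronic energy.

A height means nothing until its terms are fixed: unless something else is named, an energy here is an electronic energy at ωB97M-V/def2-TZVP on geometries from B3LYP-D3(BJ)/def2-SVP in the gas phase, and a barrier is counted from the reactant at its lowest located minimum. The transition state computed for this step is the exo one; the endo one lies lower in energy. The calculation gives a 24.5 kcal/mol barrier in electronic energy above the reactant at its lowest located minimum at ωB97M-V/def2-TZVP//B3LYP-D3(BJ)/def2-SVP in the gas phase. As for the height of the climb, the blind forecast of 24.0 kcal/mol for the barrier in electronic energy above the reactant at its lowest located minimum at ωB97M-V/def2-TZVP//B3LYP-D3(BJ)/def2-SVP in the gas phase was 0.5 kcal/mol too low, which counts as a hit.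

Does the height depend on where the count starts? A second starting point gives a 22.7 kcal/mol barrier in electronic energy above the minimum at the reactant end of the path at ωB97M-V/def2-TZVP//B3LYP-D3(BJ)/def2-SVP in the gas phase.

How much hangs on the method? Keeping the structures of the saddle point and of the minima on both sides as B3LYP-D3(BJ)/def2-SVP gave them, the barrier in electronic energy above the reactant at its lowest located minimum in the gas phase is 20.0 kcal/mol at B3LYP-D3(BJ)/def2-SVP, 18.9 kcal/mol at B3LYP/6-31G(d), 25.3 kcal/mol at M06-2X/def2-TZVP, 25.7 kcal/mol at PBE0-D3(BJ)/def2-SVP and 24.5 kcal/mol at ωB97M-V/def2-TZVP. What does each level change against the one that supplied the geometries? Set against B3LYP-D3(BJ)/def2-SVP, B3LYP/6-31G(d)//B3LYP-D3(BJ)/def2-SVP lowers the barrier, counted from the reactant at its lowest located minimum, by 1.1 kcal/mol, both in electronic energy in the gas phase. Next, set against B3LYP-D3(BJ)/def2-SVP, M06-2X/def2-TZVP//B3LYP-D3(BJ)/def2-SVP raises the barrier, counted from the reactant at its lowest located minimum, by 5.4 kcal/mol, both in electronic energy in the gas phase. In the same comparison, set against B3LYP-D3(BJ)/def2-SVP, PBE0-D3(BJ)/def2-SVP//B3LYP-D3(BJ)/def2-SVP raises the barrier, counted from the reactant at its lowest located minimum, by 5.7 kcal/mol, both in electronic energy in the gas phase.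

Does a surrounding medium move the saddle point? Going from the gas phase to a conductor-like polarizable continuum model of acetonitrile at B3LYP-D3(BJ)/def2-SVP, in electronic energy, moves the barrier, counted from the reactant at its lowest located minimum, by 0.1 kcal/mol, which counts as about the same, and going from the gas phase to the SMD (solvation model based on density) continuum model of acetonitrile at B3LYP-D3(BJ)/def2-SVP, in electronic energy, moves the barrier, counted from the reactant at its lowest located minimum, by 0.4 kcal/mol, which counts as about the same. And the next pair? Going from the gas phase to a conductor-like polarizable continuum model of toluene at B3LYP-D3(BJ)/def2-SVP, in electronic energy, moves the barrier, counted from the reactant at its lowest located minimum, by 0.0 kcal/mol, which counts as about the same, and going from the gas phase to the SMD (solvation model based on density) continuum model of toluene at B3LYP-D3(BJ)/def2-SVP, in electronic energy, moves the barrier, counted from the reactant at its lowest located minimum, by 0.2 kcal/mol, which counts as about the same.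

Where does the step lead? The calculation finds a reaction energy of 3.7 kcal/mol in electronic energy between the minima at the two ends of the path at ωB97M-V/def2-TZVP//B3LYP-D3(BJ)/def2-SVP in the gas phase. The geometry's own level has a reaction energy of 5.5 kcal/mol in electronic energy between the minima at the two ends of the path at B3LYP-D3(BJ)/def2-SVP in the gas phase. The fragments show a reaction energy of 10.1 kcal/mol in electronic energy between the separate, relaxed molecules of the two sides at ωB97M-V/def2-TZVP//B3LYP-D3(BJ)/def2-SVP in the gas phase. The blind forecast of -3.0 kcal/mol for the reaction energy in electronic energy between the separate, relaxed molecules of the two sides at ωB97M-V/def2-TZVP//B3LYP-D3(BJ)/def2-SVP in the gas phase was 13.1 kcal/mol too low.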